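`C/[N+:2]([CH2-:8])=[CH:9]/[C:6](C)=[O:1].CO[C:10]#[CH:3]>>CO[C:10]1=[CH:3][CH2:8][N:2](C)[C@H:9]1[C:6](C)=[O:1]`

`C/[N+:2]([CH2-:8])=[CH:9]/[C:6](C)=O.C1CC1[C:10]#[CH:3]>>C[N:2]1[CH2:8][CH:3]=[C:10](C2CC2)[C@@H:9]1[C:6](C)=O`

Each of the two reactions drawn here, read from left to right, is a 1,3-dipolar cycloaddition of an azomethine ylide to an alkyne.

The single change between the two structures lies in the alkyne: the methoxy member carries a methoxy group on C10, and the cyclopropyl member carries a cyclopropyl group on that atom. The azomethine ylide is the same in both members. Its C8 is a methylene carbon with a formal negative charge, bonded to N2, which bears a methyl group and a formal positive charge. N2 is double-bonded to C9, a carbon that holds one hydrogen and an acetyl group. Each alkyne is terminal, with the hydrogen on C3. In both reactions two bonds form, C9-C10 and C8-C3, and no bond is drawn as breaking. The triple bond C10-C3 becomes a double bond, the double bond N2-C9 becomes a single bond, and the formal charges on N2 and C8 are gone. The varied group stands directly on C10, an atom that gains a bond. Each product is a five-membered ring of one nitrogen and four carbons, with one carbon-carbon double bond, and the varied group sits on one end of that double bond. The ring nitrogen keeps its methyl group, and the acetyl group stands on the saturated ring carbon between the nitrogen and the carbon with the varied group.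

The geometries come from B3LYP-D3(BJ)/def2-SVP for both kinds of energy, the harmonic frequencies from the same level; the zero of both barriers is the separated molecules; the numbers compared are barriers at B3LYP-D3(BJ)/def2-SVP in the gas phase; no lower barrier is named where the two lie within 1.0 kcal/mol; a zero-point-corrected energy holds the electronic energy and the zero-point energy of the harmonic vibrations.

In electronic energy the barrier is 2.0 kcal/mol for the methoxy member and 2.9 kcal/mol for the cyclopropyl member; with 0.9 kcal/mol between the two, the barriers are too close to call.

In the zero-point-corrected energy one finds a barrier of 2.8 kcal/mol for the methoxy member and of 3.9 kcal/mol for the cyclopropyl member: the methoxy member has the lower barrier, by 1.1 kcal/mol.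

With the change of the kind of energy the methoxy member's barrier moves by +0.8 kcal/mol and the cyclopropyl member's by +1.0 kcal/mol: the gap (the cyclopropyl member's barrier less the methoxy member's) goes from +0.9 kcal/mol to +1.1 kcal/mol and so moves by 0.2 kcal/mol.

Over 32 counted pairs, made of 41 reactions of this class, by size, the median move is 1.1 kcal/mol for a barrier and 0.1 kcal/mol for a gap, and eight gaps of ten move by 0.2 kcal/mol or less; where the gap is called in electronic energy, in 16 pairs, the order holds in the zero-point-corrected energy in 16, turns in none and is too close to call in none; the class's count takes in this pair too.

If a further pair of this class is in question, carry the gap over from electronic energy to the zero-point-corrected energy unchanged and allow 0.2 kcal/mol, which covers eight cases of ten; a barrier by itself moves by 1.1 kcal/mol in the median, at least twice as far as a gap (0.1 kcal/mol); these numbers are on the change of the kind of energy alone, not on how true the harmonic treatment is.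

For this pair the gap's move is 0.2 kcal/mol: within the 0.2 kcal/mol that covers eight cases of ten; and an order that cannot be called in electronic energy is called in the zero-point-corrected energy: the lower barrier is the methoxy member's.

How often such an estimate holds was counted on some computed cases of the class; for further cases it may hold less often.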